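`F[Si:5](F)(F)[CH2:1]/[CH:8]=[CH:7]/c1cccnc1>>F[Si:5](F)(F)[C@@H:7](c1cccnc1)[CH:8]=[CH2:1]`

`F[Si:5](F)(F)[CH2:1]/[CH:8]=[CH:7]/C1OCCO1>>F[Si:5](F)(F)[C@@H:7](C1OCCO1)[CH:8]=[CH2:1]`

The two reactions drawn here belong to one class: read from left to right, each is a 1,3-silyl shift of an allylsilane.

In the 3-pyridyl member and the 1,3-dioxolan-2-yl member alike, the working part is a chain of three carbons, C1, C8 and C7, with a double bond between C8 and C7. A trifluorosilyl group sits on C1: silicon Si5 with its three fluorines. The same bonds change in both reactions. Si5-C7 forms and Si5-C1 breaks. C1-C8 rises to a double bond and C8-C7 drops to a single bond. C8 carries one hydrogen throughout.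

The one thing changed is the group on C7, and C7 is an atom that gains a bond, so the group stands directly on a reacting atom. The group in the 3-pyridyl member is a pyridine ring, six ring atoms of which one is nitrogen, attached through a carbon one atom removed from that nitrogen. The group in the 1,3-dioxolan-2-yl member is a saturated ring of five atoms, two oxygens and three carbons, attached through the carbon between the two oxygens. Neither ring has a bond that changes. In each product, C7 carries Si5, the group, one hydrogen and C8, and C8 and C1 form a vinyl end with a terminal methylene at C1.

A barrier means, for both members, the height above the reactant at its lowest located minimum; no structure is optimised anew in the solvent model: the geometries are the gas-phase ones; all barriers here are electronic energies from one level, B3LYP-D3(BJ)/def2-SVP; which barrier is the lower is said only for gaps over 1.0 kcal/mol.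

The barriers in the gas phase are 47.6 kcal/mol for the 3-pyridyl member and 45.2 kcal/mol for the 1,3-dioxolan-2-yl member; the 1,3-dioxolan-2-yl member's is the lower by 2.4 kcal/mol.

In a conductor-like polarizable continuum model of toluene the calculation gives 46.6 kcal/mol for the 3-pyridyl member and 44.9 kcal/mol for the 1,3-dioxolan-2-yl member; the gap is 1.7 kcal/mol, and the lower barrier is the 1,3-dioxolan-2-yl member's.

Set against the gas phase, the conductor-like model of toluene moves the 3-pyridyl member's barrier by -1.0 kcal/mol and the 1,3-dioxolan-2-yl member's by -0.3 kcal/mol; with its sign, as the 1,3-dioxolan-2-yl member's barrier less the 3-pyridyl member's, the gap reads -2.4 kcal/mol and then -1.7 kcal/mol: a move of 0.7 kcal/mol.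

Across 245 counted pairs of 186 reactions in this class, a single barrier moves by a median of 0.6 kcal/mol, the gap of a pair by a median of 0.2 kcal/mol, signs left aside; eight of ten gaps stay within 0.5 kcal/mol; counted over the 158 pairs whose gap is called in the gas phase: the same order in the conductor-like model of toluene in 154, the other order in none, too close to call in 4; this pair is among those counted.

Turning to a further pair of the class, carry the gap over from the gas phase to the conductor-like model of toluene unchanged and allow 0.5 kcal/mol, which covers eight cases of ten; against a gap's 0.2 kcal/mol, a barrier's own median move is 0.6 kcal/mol: twice as much or more; how true the continuum model is lies outside these numbers.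

For this pair the gap's move is 0.7 kcal/mol: beyond the 0.5 kcal/mol that covers eight cases of ten; and the order stands: the lower barrier is the 1,3-dioxolan-2-yl member's in the gas phase and in the conductor-like model of toluene.

How often such an estimate holds was counted on some computed cases of the class; for further cases it may hold less often.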